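In the step drawn as `C[N:6]1[C@H](C=O)[CH2:2]1>>C[NH+:6]1[C@H](C=O)[CH-:2]1`, the nitrogen N6 carries a methyl group, and C2 is a methylene carbon with two hydrogens, H2 among them. Sorted by what happens to the bonds, this step stands with steps that start from one molecule, from two public data sets, recomputed alike, in which likewise a hydrogen-nitrogen bond forms and a carbon-hydrogen bond breaks. The sorting looks at the changing bonds and at which of them share an atom, at nothing beyond in the molecule; the members hold up to 9 non-hydrogen atoms. The reactant `C[N:6]1[CH2:2][C@H]1C=O` is an aziridine, a three-membered ring of N6, C2 and one further carbon. That third ring atom is a stereocentre joined to both N6 and C2; it carries one hydrogen and an aldehyde group, so the aldehyde group stands on the ring atom adjacent to both. N6 is neutral as drawn, holds no hydrogen, and has three bonds, all to carbon. Between the two structures a single atom changes its partner: C2-H2 breaks and N6-H2 forms, and H2 passes between two atoms that are directly bonded in the ring. What is new in the product `C[NH+:6]1[CH-:2][C@H]1C=O` is a hydrogen on nitrogen: N6 now bears the former H2 and a formal positive charge, and C2 bears one hydrogen and a formal negative charge. The two formal charges stand on directly bonded ring atoms, and the molecule carries no net charge. Geometries from B3LYP-D3(BJ)/def2-SVP; on them electronic energies in the gas phase, barriers from the minimum at the reactant end of the path. 70.7 kcal/mol at M06-2X/def2-TZVP, 68.7 kcal/mol at ωB97M-V/def2-TZVP: this step's barrier moves by -2.0 kcal/mol between the two. Its class, 223 steps computed alike, has a median of -1.2 kcal/mol for that change, with eight of ten from -2.5 kcal/mol to 0.0 kcal/mol: this step lies inside that span. The class moves by -1.2 kcal/mol in the median, by less than its allowance; on a single step the median may help or not; for a next step computed alike expect the barrier at ωB97M-V/def2-TZVP within 1.3 kcal/mol of its barrier at M06-2X/def2-TZVP plus the class's median: eight of ten or more of the counted steps lay inside. If nothing is added, this step's barrier at M06-2X/def2-TZVP is 2.0 kcal/mol off the one at ωB97M-V/def2-TZVP; once the median is added the distance is 0.8 kcal/mol (the sum: 69.5 kcal/mol): within the allowance. The 223 steps counted include this step.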